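I look at what sits where. One reactant is `C[C:4]#[N:1]`: a methyl group on the nitrile carbon C4, which is triply bonded to N1. The other is `C[C:3]1([OH:7])C[CH:8]1N`: a three-membered carbon ring. C3 carries a methyl group and the hydroxyl group, O7 with H7. C8, its ring neighbour, carries an amino group and one hydrogen. A methylene carbon closes the ring.

The product is one molecule, `C/[C:4](=[N:1]/[H])[CH:8](N)C[C:3](C)=[O:7]`. I compare the pictures. C8-C4 forms. H7-N1 forms. C3-C8 breaks, so the small ring is open in the product. O7-H7 breaks. C3-O7 rises to a double bond, a ketone. C4-N1 drops to a double bond, an imine. I count the reacting atoms: H7, O7, C3, C8, C4, N1. They form a ring of six atoms at the transition state.

What would one expect before any number? The forecaster reasoned that the opening ring would push C8 toward C4. It thought the amino group would make C8 somewhat more nucleophilic, and it thought the methyl group on C3 would help the emerging carbonyl. The forecaster judged the nitrile a poor acceptor for an uncharged carbon nucleophile, and it judged the hydroxyl proton not very acidic. Its barrier was therefore expected to be high for an uncatalysed gas-phase step. The forecaster expected a fairly long C8-C4 distance at the saddle point, since it pictured the ring bond as only partly broken. It expected H7 to sit closer to O7 than to N1, since it thought N1 would become basic only once C4 had begun to bond to C8. The forecaster concluded that the carbon framework would go first and that the proton would come after, so C8-C4 should be further along than H7-N1.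

Now the geometry. The calculation gives C8-C4 at 2.28 Å and H7-N1 at 1.24 Å and C3-C8 at 1.97 Å and O7-H7 at 1.25 Å at the transition state. On the new carbon-carbon contact: the forecast of 2.00 Å for C8-C4 came out 0.28 Å too short. On the proton and the nitrogen: the forecast of 1.40 Å for H7-N1 came out 0.16 Å too long.

How far has each bond come? I need a definition: charges are IAO charges and bond orders are Wiberg bond orders in the IAO basis, at B3LYP-D3(BJ)/def2-SVP on the data set's geometries. For the two forming bonds, C8-C4 has made 35% of its change in bond order at the transition state, and H7-N1 has made 55% of its change in bond order. For the two breaking bonds, C3-C8 has made 56% of its change in bond order, and O7-H7 has made 56% of its change in bond order. On the proton's two bonds: O7-H7 and H7-N1 are about equally far along at the transition state. On the two forming bonds: the blind forecast that C8-C4 would be further along than H7-N1 at the transition state does not hold: H7-N1 is further along than C8-C4 at the transition state.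

Where does the saddle point stand between the two sides? The calculation says that on average the four forming and breaking bonds stand at 50% of their change in bond order at the transition state, and the transition state is central. It also gives a synchronicity of 0.90 at the transition state.

Where does the charge sit across the breaking ring bond? The calculation puts -0.11 e on C8 at the transition state and 0.32 e on C3. On the nitrile it puts 0.18 e on C4 and -0.33 e on N1.

Now I need energies. The convention: the level is B3LYP-D3/TZVP in the gas phase and the energies are given in electronic energy, unless something else is named; a barrier is counted from the separate reactants, each as the data set optimised it on its own. The energies are the RGD1 data set's own, at B3LYP-D3/TZVP; the set assigned the saddle point to this reaction with a trained classifier and reports no path followed from it at a DFT level; bond orders and charges are ours, at B3LYP-D3(BJ)/def2-SVP on the data set's geometries.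

How high is the climb? The calculation gives a barrier in electronic energy at B3LYP-D3/TZVP in the gas phase (above the separate reactants, each as the data set optimised it on its own) that comes to 34.6 kcal/mol. On that height: the blind forecast of 38.0 kcal/mol for the barrier in electronic energy at B3LYP-D3/TZVP in the gas phase (above the separate reactants, each as the data set optimised it on its own) came out 3.4 kcal/mol too high.

How do the two sides compare? The calculation gives a reaction energy in electronic energy at B3LYP-D3/TZVP in the gas phase (between the molecules of the two sides, each as the data set optimised it on its own) that comes to -32.2 kcal/mol. For the way back it gives a reverse barrier in electronic energy at B3LYP-D3/TZVP in the gas phase (above the product as the data set optimised it on its own) that comes to 66.8 kcal/mol. A second calculation, at the more reliable ωB97M-V/def2-TZVP//B3LYP-D3(BJ)/def2-SVP and with each molecule at its lowest located minimum, gives this step a forward barrier of 42.3 kcal/mol.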